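How far does the barrier of this step move between two kinds of calculation, and what should I allow for on the next step of its class?

Let us start with what sits on and next to the reacting atoms in the drawing: `Clc1cccc(-c2cc[c:2]([N:3]=[N+:9]=[N-:1])[n:4]c2)c1>>Clc1cccc(-c2cc[c:2]3[n:3][n:9][n:1][n:4]3c2)c1`. As drawn, from left to right, this step is an azide-tetrazole ring closure.

C2 is a carbon of the pyridine ring, and it carries the azide chain through N3. The ring neighbour of C2 is the pyridine nitrogen N4, so the azide and the ring nitrogen sit on adjacent ring atoms. The chain runs N3, N9, N1: N3 is bonded to C2, N9 is the central atom with the formal plus charge, and N1 is the terminal atom with the formal minus charge. N4 bears no hydrogen and no substituent, and in the reactant it has two ring neighbours: C2 and a ring carbon with one hydrogen. That carbon leads on to the ring carbon bearing the aryl group, which stands para to C2. The aryl group is a phenyl ring with a chlorine meta to the link between the two rings. None of its atoms has a label, and none of its bonds is among those that change. The two remaining ring carbons, on the way back to C2, carry one hydrogen each.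

One bond is new: N4-N1 forms, joining the end of the chain to the ring nitrogen. No bond breaks, and no atom leaves or joins, so reactant and product are isomers. C2-N3 gains double-bond character, and N3-N9 loses some. The product is drawn without formal charges. It has a five-membered ring of one carbon and four nitrogens, fused to the six-membered ring.

On geometries from B3LYP-D3(BJ)/def2-SVP throughout: electronic energies in the gas phase, with barriers from the reactant at its lowest located minimum.

From B3LYP-D3(BJ)/def2-SVP to ωB97M-V/def2-TZVP this step's barrier goes from 20.8 kcal/mol to 20.3 kcal/mol: by -0.5 kcal/mol.

In its class, 355 steps computed alike, the same change comes to -0.4 kcal/mol in the median and to between -1.0 kcal/mol and +0.8 kcal/mol in eight of ten: this step lies inside that span.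

Between B3LYP-D3(BJ)/def2-SVP and ωB97M-V/def2-TZVP the class's median move is small, -0.4 kcal/mol: on a next step of this class computed alike it is the allowance that counts: 1.2 kcal/mol around the barrier at B3LYP-D3(BJ)/def2-SVP with the median added, as in eight of ten or more of these steps.

For this step the sum is 20.4 kcal/mol and the barrier at ωB97M-V/def2-TZVP 20.3 kcal/mol: 0.1 kcal/mol apart, within the allowance.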